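What the forecaster could see in this case was limited to the structures, the bonds that change, the level, the medium and the question asked; what it could not see was any number of the calculation. The step as drawn runs `C[C:8](/[CH:1]=[N:9]/c1ccncc1)=[N+:3]=[N-:4]>>C[c:8]1[cH:1][n:9](-c2ccncc2)[n:4][n:3]1`. As drawn, from left to right, this step is a ring closure of an alpha-diazoimine to a 1,2,3-triazole.

In the open chain, C8 carries a methyl group and the diazo unit, with N3 bonded to C8 and N4 at the terminus. C8 is also joined to C1, and C1 is doubly bonded to N9, which bears a pyridine ring. One bond forms, N9-N4, and none breaks. The methyl group and the pyridine ring stand outside the bonds that change. The triazole as drawn is a five-membered ring. Two matters remain to be worked out from these structures: how high the barrier stands and what the transition state looks like.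

The forecaster reasoned that the closure would be pericyclic and would need only a rotation about C1-C8 to bring N4 toward N9. It inferred a low intrinsic barrier from this. The forecaster expected both substituents to help: the methyl group should feed electron density into the diazo unit, and the pyridine ring should help N9 accept electron density from N4, though this last premise is probably mistaken, since in such closures N9 normally donates its lone pair to N4. The forecaster expected the gain of an aromatic ring to make the step strongly exothermic, and it reasoned that the transition state should therefore come early. The forecaster pictured only a modest degree of N9-N4 bond formation at that point. The forecaster argued that the separation should lie well above the final length and clearly inside van der Waals contact. The forecaster judged the height of the barrier from three grounds: the low intrinsic barrier, the supposed polarization by the two groups and the strong exothermicity.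

The calculation begins with the shape of the path. The path has a single stage. The geometry of the saddle point comes next. The optimised structure has N9-N4 measuring 2.28 Å at the transition state. The forecast of 2.05 Å for N9-N4 was 0.23 Å too short. The closed ring then has N9-N4 measuring 1.35 Å at the product end of the path.

A second view of the geometry needs a convention: the bond orders are of Wiberg's kind, in the IAO basis and the charges are IAO charges, at B3LYP-D3(BJ)/def2-SVP. The new bond carries an N9-N4 bond order of 0.30 at the transition state. Three of the other changing bonds show a C1-C8 bond order of 1.25, an N9-C1 bond order of 1.61 and an N3-N4 bond order of 2.24; C8-N3 also changes. N9-N4 stands at 20% of its change in bond order. The blind forecast that the transition state would be early holds: the saddle point is early.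

The energies come last, and they need a convention of their own. Barriers are counted from the minimum at the reactant end of the path; unless something else is named they are given in electronic energy with zero-point energy, in the gas phase, at M06-2X/def2-TZVP//B3LYP-D3(BJ)/def2-SVP. For the closure as a whole the calculation gives a reaction energy in electronic energy with zero-point energy between the minima at the two ends of the path at M06-2X/def2-TZVP//B3LYP-D3(BJ)/def2-SVP in the gas phase that comes to -20.3 kcal/mol. The medium enters next, in two continuum treatments. Going from the gas phase to the SMD (solvation model based on density) continuum model of acetonitrile at B3LYP-D3(BJ)/def2-SVP, in electronic energy, moves the barrier, counted from the minimum at the reactant end of the path, by 0.2 kcal/mol, which counts as about the same. For the second medium, going from the gas phase to the SMD (solvation model based on density) continuum model of toluene at B3LYP-D3(BJ)/def2-SVP, in electronic energy, moves the barrier, counted from the minimum at the reactant end of the path, by 0.2 kcal/mol, which counts as about the same. The height itself comes next. With the saddle point and the minima on both sides kept as optimised at B3LYP-D3(BJ)/def2-SVP, the barrier in electronic energy with zero-point energy above the minimum at the reactant end of the path in the gas phase comes to 6.6 kcal/mol at B3LYP-D3(BJ)/def2-SVP, 9.7 kcal/mol at M06-2X/6-31G(d), 8.9 kcal/mol at ωB97M-V/def2-TZVP, 9.6 kcal/mol at ωB97X-D/def2-TZVP and 11.1 kcal/mol at M06-2X/def2-TZVP. The blind forecast of 14.0 kcal/mol for the barrier in electronic energy with zero-point energy above the minimum at the reactant end of the path at M06-2X/def2-TZVP//B3LYP-D3(BJ)/def2-SVP in the gas phase was 2.9 kcal/mol too high.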